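The groups on the reacting atoms can be read off the step as drawn: `FC(F)(F)[C:5](=[NH:2])[O:8][CH2:3]/[CH:1]=[CH:4]/C1CC1>>FC(F)(F)[C:5]([NH:2][C@@H:4](C1CC1)[CH:1]=[CH2:3])=[O:8]`.

As drawn, from left to right, this step is a [3,3]-sigmatropic rearrangement of an allylic imidate to an amide (the Overman type).

What does the reactant carry at these atoms? C5 bears the trifluoromethyl group, is double-bonded to N2 and single-bonded to O8. N2 carries one hydrogen. O8 is joined to C3, a methylene carbon, and C3 is joined to C1. C1 and C4 each carry one hydrogen and share a double bond, and C4 also bears the cyclopropyl ring. Across that double bond, C3 and the cyclopropyl ring are drawn trans.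

What does the product carry? In the amide, N2 is bonded to C5 and to C4 and carries one hydrogen. C4 is a stereocentre, drawn as one configuration, with a hydrogen, the cyclopropyl ring, N2 and C1 as its four substituents. C1 and C3 make up a vinyl group, with C3 as its methylene end.

Which bonds differ between the two sides? N2-C4 forms and O8-C3 breaks. C5-O8 rises to a double bond and N2-C5 drops to a single bond. C3-C1 rises to a double bond and C1-C4 drops to a single bond.

One set of geometries, optimised at B3LYP-D3(BJ)/def2-SVP, serves both levels; all energies are electronic energies in the gas phase; a reaction energy is the difference between the reactant and the product, each at its lowest located minimum. This step's reaction energy is -17.7 kcal/mol at B3LYP-D3(BJ)/def2-SVP and -15.9 kcal/mol at ωB97M-V/def2-TZVP; the shift is +1.8 kcal/mol. In this class, with 279 steps counted, the median shift is +2.6 kcal/mol and eight of ten fall between +0.6 kcal/mol and +4.7 kcal/mol; this step is among those counted and lies inside that span. For a further step in this class, the reaction energy at ωB97M-V/def2-TZVP is estimated as the one at B3LYP-D3(BJ)/def2-SVP plus 2.6 kcal/mol, give or take 2.1 kcal/mol, that span's farthest reach from its median; what the margin covers is the shift's spread among the counted steps, not the error of either level. On this step: -17.7 kcal/mol plus 2.6 kcal/mol gives -15.1 kcal/mol; at ωB97M-V/def2-TZVP the calculation gives -15.9 kcal/mol, 0.8 kcal/mol away, inside the margin.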